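In the reactant `C/[C:7]([N:5]=[O:2])=[CH:1]/[N:8](C)[CH:4](C)C`, N8 carries a methyl group and the isopropyl carbon C4, C1 bears one hydrogen, and C7 carries a methyl group and the nitroso group made of N5 and O2. The whole change is `C/[C:7]([N:5]=[O:2])=[CH:1]/[N:8](C)[CH:4](C)C>>C[C:7](=[N+:5](\[O-:2])[CH:4](C)C)/[CH:1]=[N:8]/C`. On the right, N5 carries C4 and O2, with a positive formal charge on N5 and a negative one on O2, and N8 keeps its methyl group. C4-N8 breaks and C4-N5 forms. N8-C1 and C7-N5 each rise to a double bond, while C7-C1 and N5-O2 each drop to a single bond.

From the structures one would expect C4 to pass from N8 to N5 across the chain through C1 and C7. The forecaster reasoned that a secondary carbon bridging N8 and N5 would be costly. It reasoned that the conjugation of the reactant would be lost at the transition state, and it judged that partial cationic character on C4 would lower the barrier only somewhat. The forecaster concluded that a single transition state would carry a barrier typical of thermal alkyl shifts. Cationic character on C4 should develop as the old bond stretches, so the rupture of C4-N8 should come first and C4-N5 should close behind it. The transition state should sit midway between the two ends. The motion should be continuous through one saddle, with no intermediate plateau.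

For the path, energies are given in electronic energy at B3LYP-D3(BJ)/def2-SVP in the gas phase, unless something else is named, and a barrier is counted from the minimum at the reactant end of the path. Throughout, bond orders are Wiberg bond orders in the IAO basis.

Where along the path does the transition state lie? The transition state comes at 33% of the stretch of the path in which the bonds change. The blind forecast that the transition state would be central holds: judged by how far the bond changes have come, the transition state is central.

How high is that saddle? The climb comes out as a barrier of 52.9 kcal/mol in electronic energy above the minimum at the reactant end of the path at B3LYP-D3(BJ)/def2-SVP in the gas phase. Beside it stands a barrier of 59.6 kcal/mol in electronic energy above the minimum at the reactant end of the path at ωB97M-V/def2-TZVP//B3LYP-D3(BJ)/def2-SVP in the gas phase. The blind forecast of 37.0 kcal/mol for the barrier in electronic energy above the minimum at the reactant end of the path at B3LYP-D3(BJ)/def2-SVP in the gas phase lies 15.9 kcal/mol under the calculated value.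

Do the two bonds at C4 change at one time or one after the other? The blind forecast that C4-N8 would change before C4-N5 along the path holds: along the path C4-N5 lags behind C4-N8. C4-N8 reaches half of its change at 28% of the stretch of the path in which the bonds change, and C4-N5 reaches half of its change at 52% of that stretch.

And do they change in one stretch or with a pause? The blind forecast that the path would run in one stage holds: along the path the bonds change in one stage.

Now to the two bonds at C4, with N5 on one side and N8 on the other: at 51% of the stretch of the path in which the bonds change the electronic energy at B3LYP-D3(BJ)/def2-SVP in the gas phase is 46.6 kcal/mol above the minimum at the reactant end of the path, with C4-N5 at 2.25 Å (bond order 0.46), C4-N8 at 2.41 Å (0.12). Then look once more at C4-N5 and C4-N8: at 98% of that stretch the energy is 15.2 kcal/mol, with C4-N5 at 1.69 Å (bond order 0.81), C4-N8 at 2.67 Å (0.01). At 98% of that stretch the path is not yet at its end: the energy there lies 17.0 kcal/mol above the minimum at the product end of the path. The calculation gives a reaction energy in electronic energy between the minima at the two ends of the path at B3LYP-D3(BJ)/def2-SVP in the gas phase that comes to -1.8 kcal/mol.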